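The groups around the reacting atoms can be read from the drawing: `[CH:4](=[CH2:9])CN(C(CN1CCN(CC1)C)=O)c1[c:1]cc(cc1F)Nc1c2ccccc2oc(c1)=O>>C(C(N1c2c(F)cc(Nc3cc(=O)oc4c3cccc4)c[c:1]2[CH2:9][CH:4]C1)=O)N1CCN(C)CC1`

C1 is the ring carbon that bears the radical. One of its ring neighbours carries the amide nitrogen, and the fluorine stands on the other side of that same ring carbon. The secondary amine nitrogen on the ring stands meta to C1. The amide nitrogen carries a carbonyl group and the allyl group, whose methylene is bonded to C4, and C4 is double-bonded to the terminal carbon C9.

Which bonds change? C9-C1 forms, a new bond between the radical carbon and the alkene end, and C9-C4 turns into a single bond. In the product the radical sits on C4, inside the new ring. The drawing shows an attack of an aryl radical on an allyl group that makes a six-membered ring.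

How long are these two bonds at the saddle point? The computed structure shows C9-C1 of length 2.35 Å at the saddle point, beside a C9-C4 length of 1.34 Å at the saddle point.

How do those lengths stand against the two sides? The reactant has a C9-C4 distance of 1.32 Å in the path's first minimum. The product has C9-C4 at 1.49 Å at the path's product end, with C9-C1 measuring 1.51 Å at the end of the path.

How high is the barrier, and where does the step end in energy? A neural network potential named OrbMol v2 gave coordinates and energies. For the energies, barriers start from the starting minimum, in gas-phase free energy (298 K and 1 atm, low modes treated after Grimme). This closure has a barrier that comes to 4.1 kcal/mol. The step comes with a reaction energy that comes to -39.3 kcal/mol from one end of the path to the other. One initial conformer lies behind the barrier. The potential approximates ωB97M-V with def2-TZVPD.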